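`[F:6][C:4][F:9].CCC(C)(C)[C:5]#[CH:3]`

What has to be made and broken among C3, C4 and C5 in `[F:6][C:4][F:9].CCC(C)(C)[C:5]#[CH:3]>>CCC(C)(C)[C:5]1=[CH:3][C@:4]1([F:6])[F:9]`?

As drawn, from left to right, this step is an addition of a singlet carbene to an alkyne (a cyclopropene forms).

Two bonds form, C4-C3 and C4-C5, and both of them end on the same carbon, C4. No bond breaks as drawn. C3-C5 drops from a triple to a double bond.

What does each molecule bring to these atoms? The carbene `[F:6][C:4][F:9]` is a single carbon, C4, with two bonds, to F6 and F9, and no hydrogen. The alkyne `[CH:3]#[C:5]C(C)(C)CC` is a terminal one: C3 carries a hydrogen, and C5 carries a quaternary carbon that bears two methyl groups and an ethyl group.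

What is new in the product `CCC(C)(C)[C:5]1=[CH:3][C:4]1([F:6])[F:9]`? It contains a ring of three carbon atoms. C4 is now a ring member with four single bonds, two of them to fluorine.

Counted from the separated molecules: electronic energies, gas phase, geometries from B3LYP-D3(BJ)/def2-SVP throughout.

Between B3LYP/def2-SVP and B3LYP-D3(BJ)/def2-SVP this step's barrier moves by -4.5 kcal/mol: from 8.7 kcal/mol to 4.2 kcal/mol.

Over 82 steps of the class, computed alike, that change has a median of -4.4 kcal/mol; its middle eight tenths run from -5.2 kcal/mol to -3.6 kcal/mol: this step lies inside that span.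

For a next step computed alike expect the barrier at B3LYP-D3(BJ)/def2-SVP within 0.8 kcal/mol of its barrier at B3LYP/def2-SVP plus the class's median: in the class itself that held for eight of ten or more of the steps.

Left as it stands, this step's 8.7 kcal/mol at B3LYP/def2-SVP lies 4.5 kcal/mol from its barrier at B3LYP-D3(BJ)/def2-SVP; the sum with the median, 4.3 kcal/mol, is 0.1 kcal/mol off, within the allowance.

This step is not among the 82 steps counted.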